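Notes to self on this cycloaddition, forecast against calculation. What the forecaster could see: the two drawn reactants, the drawn product, the bonds that change, the s-cis shape at the transition state (that is, how the ester carbonyl is turned against the reacting double bond beside it), the level and the medium. What it could not see: any number from the calculation.

The structures, to begin with. Partner A is `[CH:9]#[N+:7][CH2-:2]`, which bears C2, N7 and C9, and partner B is `[CH2:3]=[C:6](SC)C(=O)OC`, which bears C3 and C6. The labelled reaction is `[CH:9]#[N+:7][CH2-:2].COC(=O)[C:6](SC)=[CH2:3]>>COC(=O)[C@@:6]1(SC)[CH2:2][N:7]=[CH:9][CH2:3]1`. In partner A the three labelled atoms form a chain, with the formal negative charge on the methylene carbon C2 and the formal positive charge on N7. In partner B the terminal methylene carbon is C3, and C6 bears both the ester group and the methylthio group. C9-C3 forms and C2-C6 forms, so a five-membered ring with one nitrogen closes, and the product is `COC(=O)[C@:6]1(SC)[CH2:3][CH:9]=[N:7][CH2:2]1`. C3-C6 drops to a single bond, and N7-C9 drops from a triple to a double bond. In the product C6 has four non-hydrogen neighbours.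

Now the reasoning from the structures alone. The forecaster reasoned that the dipole is a high-energy, electron-rich species. It reasoned that the ester group on C6 makes the frontier orbital gap small, so the barrier should come out low when counted from the complex. The forecaster argued that C6 becomes a quaternary centre carrying two groups, so the C2-C6 contact should stay further out at the transition state. The open terminal carbon C3 was expected to come closer to C9, so C9-C3 should have the tighter of the two contacts. The forecaster thought that trading pi bonding for two sigma bonds should release a lot of free energy, so the saddle point should come early on the path. Both forming bonds were expected to stand well away from their final lengths there.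

On to the calculation, geometry before energy. The optimised saddle point has C9-C3 at 2.29 Å at the transition state. The forecast of 2.20 Å for C9-C3 was 0.09 Å too short, which counts as a hit. The other contact, at the substituted carbon, appears as C2-C6 at 2.76 Å. For this distance, the forecast of 2.55 Å for C2-C6 was 0.21 Å too short. For reference, the ring once closed has C9-C3 at 1.51 Å at the product end of the path and C2-C6 at 1.56 Å.

How far have the bonds come at the saddle point? A convention is needed here: bond orders are Wiberg bond orders in the IAO basis and charges are IAO charges, at B3LYP-D3(BJ)/def2-SVP. In these terms C9-C3 has made 25% of its change in bond order at the transition state, and C2-C6 has made 12% of its change in bond order. On average the two forming bonds stand at 19% of their change in bond order. The alkene bond of partner B appears as C3-C6 with a bond order of 1.60. As to the position on the path, the blind forecast that the transition state would be early holds: the saddle point is early. Also worth keeping: the path runs in one stage, and along the path C9-C3 changes before C2-C6.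

Charge flow and orbitals, for my own reference. Partner A has given up 0.21 e of charge at the transition state. On the frontier orbitals, the gap from the HOMO of partner A to the LUMO of partner B at B3LYP-D3(BJ)/def2-SVP, 4.3 eV, is smaller than the gap from the HOMO of partner B to the LUMO of partner A at B3LYP-D3(BJ)/def2-SVP, 5.7 eV.

Then the energies, with the convention up front: barriers are counted from the complex of the two partners; unless something else is named they are given in free energy (harmonic, 1 atm), in the gas phase, at ωB97M-V/def2-TZVP//B3LYP-D3(BJ)/def2-SVP. The ring closure comes with a -63.9 kcal/mol reaction energy in free energy (harmonic, 1 atm) between the minima at the two ends of the path at ωB97M-V/def2-TZVP//B3LYP-D3(BJ)/def2-SVP in the gas phase. Two other functionals on the same geometries are useful as a spread. One yields a 3.5 kcal/mol barrier in free energy (harmonic, 1 atm) above the complex of the two partners at PBE0-D3(BJ)/def2-SVP//B3LYP-D3(BJ)/def2-SVP in the gas phase. Another yields a 6.0 kcal/mol barrier in free energy (harmonic, 1 atm) above the complex of the two partners at M06-2X/def2-TZVP//B3LYP-D3(BJ)/def2-SVP in the gas phase. The reference value for these notes is a 5.8 kcal/mol barrier in free energy (harmonic, 1 atm) above the complex of the two partners at ωB97M-V/def2-TZVP//B3LYP-D3(BJ)/def2-SVP in the gas phase. Set against that number, the blind forecast of 9.0 kcal/mol for the barrier in free energy (harmonic, 1 atm) above the complex of the two partners at ωB97M-V/def2-TZVP//B3LYP-D3(BJ)/def2-SVP in the gas phase was 3.2 kcal/mol too high.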